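Which atoms react when this diene meets this thiocarbonyl compound, and how far does the number for the step depend on the method? Good question, and the drawing comes first. On the thiocarbonyl side, `c1ccc([C:2](c2ccccc2)=[S:3])cc1`, the reacting carbon C2 carries two phenyl groups and a double bond to S3, and S3 has no other partner. On the diene side, `F[C:9]([CH:6]=[CH2:5])=[CH2:1]`, the reacting carbons are the two methylene ends, C1 and C5. C1 is bonded to C9, which carries the fluorine atom, and C5 is bonded to C6, which carries one hydrogen. The product side holds one molecule, `F[C:9]1=[CH:6][CH2:5][C:2](c2ccccc2)(c2ccccc2)[S:3][CH2:1]1`, with a six-membered ring of five carbons and one sulfur.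

As drawn, from left to right, this step is a hetero-Diels-Alder reaction of a diene with a thiocarbonyl compound.

Now take the bonds one at a time. C5-C2 forms between a methylene end of the diene and the carbon with the phenyl groups. C1-S3 forms between the other methylene end and the sulfur. C2-S3 drops to a single bond, C5-C6 drops to a single bond, and C9-C1 drops to a single bond. C6-C9 rises to a double bond, and this is the double bond of the new ring, with the fluorine atom on its C9 end. In the product, C2 carries the two phenyl groups and is bonded to both C5 and S3. The sulfur links C2 to C1, and C1 and C5 are methylene groups of the ring.

The geometries come from B3LYP-D3(BJ)/def2-SVP and stay the same at both levels; a reaction energy is the difference between the separate, relaxed molecules of the two sides; all energies are electronic energies in the gas phase. This step's reaction energy reads -32.6 kcal/mol at M06-2X/def2-TZVP and -35.7 kcal/mol at ωB97M-V/def2-TZVP; the shift is -3.1 kcal/mol. In this class, with 160 steps counted, the median shift is -2.8 kcal/mol, with eight of ten between -4.3 kcal/mol and -1.4 kcal/mol; this step is among those counted and lies inside that span. As to a further step of the class, the reaction energy at ωB97M-V/def2-TZVP is estimated as the one at M06-2X/def2-TZVP less 2.8 kcal/mol; 1.5 kcal/mol is the margin (how far that span reaches from its median); the margin is on the shift between the two levels alone, not on how accurate either level is; a margin of more than half the median (1.5 kcal/mol on 2.8 kcal/mol) leaves the sign of the shift settled in eight cases of ten and its size open between -4.3 kcal/mol and -1.4 kcal/mol: what carries over is which way, not how far. Applied to this step, the rule turns -32.6 kcal/mol into -35.4 kcal/mol (less 2.8 kcal/mol), against -35.7 kcal/mol at ωB97M-V/def2-TZVP, a gap of 0.3 kcal/mol, inside the margin; the rule aside, 3.1 kcal/mol separates the value at M06-2X/def2-TZVP from the value at ωB97M-V/def2-TZVP.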